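The diene `[CH2:2]=[CH:9][C:8](=[CH2:7])C(F)(F)F` carries a trifluoromethyl group on the inner carbon C8. C8 is bonded to the methylene end C7 and to C9, and C9, which bears one hydrogen, is bonded to the second methylene end C2. The trifluoromethyl group thus stands on the carbon next to C7, and C2 lies one carbon further off. The alkyne `[CH:3]#[C:5]C#N` carries a cyano group directly on C5, and its other end, C3, bears a hydrogen.

Each end of the diene can bond to either end of the alkyne, and the two pairings make the two paths. On the meta path, drawn as `FC(F)(F)[C:8]([CH:9]=[CH2:2])=[CH2:7].N#C[C:5]#[CH:3]>>N#C[C:5]1=[CH:3][CH2:2][CH:9]=[C:8](C(F)(F)F)[CH2:7]1`, C2-C3 and C7-C5 form. On the para path, drawn as `FC(F)(F)[C:8]([CH:9]=[CH2:2])=[CH2:7].N#C[C:5]#[CH:3]>>N#C[C:5]1=[CH:3][CH2:7][C:8](C(F)(F)F)=[CH:9][CH2:2]1`, C2-C5 and C7-C3 form. Each product contains a ring of six atoms. In both paths C9-C8 rises to a double bond, C3-C5 drops from a triple to a double bond, C2-C9 drops to a single bond and C8-C7 drops to a single bond. In the meta product C7 alone stands between C5 and C8, and in the para product two ring atoms stand between them on either side.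

The forecaster reasoned that the trifluoromethyl group would drain electron density from the diene. It reasoned that the cyano group would bias the empty orbital of the alkyne toward C3. The outcome would then be set by the diene end that pairs with C3. The forecaster argued that the filled orbital of the diene would have its density depressed at C7 and would keep the larger coefficient at C2. Bonding of C2 to C3 should then be preferred, and the para path would pay an electronic penalty for joining C3 to the depleted C7. The forecaster expected that the meta path would have the lower barrier.

Unless something else is named, barriers are counted from the separated molecules and given in electronic energy, in the gas phase, at ωB97M-V/def2-TZVP//B3LYP-D3(BJ)/def2-SVP. The blind forecast that the meta path would have the lower barrier does not hold: the barrier in electronic energy above the separated molecules at ωB97M-V/def2-TZVP//B3LYP-D3(BJ)/def2-SVP in the gas phase on the para path, 18.9 kcal/mol, and that on the meta path, 18.8 kcal/mol, are about the same.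

Each path can now be followed to its saddle point, where the reacting atoms form a ring of six atoms. Bond orders are Wiberg bond orders in the IAO basis and charges are IAO charges, at B3LYP-D3(BJ)/def2-SVP. Of the two new contacts on the meta path, C2-C3 at the meta transition state, 2.14 Å, is shorter than C7-C5, 2.48 Å. The para path pairs the atoms the other way: C2-C5 at the para transition state, 2.55 Å, is longer than C7-C3, 2.12 Å, and C7-C3 is further along than C2-C5 at the para transition state. As to position along the reaction coordinate, the transition state is early in both paths.

The two carbons that come from the alkyne can be compared next. The meta structure shows C3 with a charge of -0.13 e at the meta transition state and C5 with a charge of -0.08 e. On the para path the same carbons appear as C3 with a charge of -0.14 e at the para transition state and C5 with a charge of -0.07 e. On the diene side, the two paths are about the same in the charge on C2 and the charge on C7, all at the transition state.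

Back at the energies, the barrier in electronic energy above the separated molecules at ωB97M-V/def2-TZVP//B3LYP-D3(BJ)/def2-SVP in the gas phase of the meta path and that of the para path lie 0.1 kcal/mol apart, which counts as about the same. The meta path and the para path lie too close to name a winner. The products come next, each set against the separated starting molecules: the reaction energy in electronic energy between the separate, relaxed molecules of the two sides at ωB97M-V/def2-TZVP//B3LYP-D3(BJ)/def2-SVP in the gas phase on the para path, -70.6 kcal/mol, and that on the meta path, -70.3 kcal/mol, are about the same. A second pair of barriers comes from the method that supplied the geometries. The barrier in electronic energy above the separated molecules at B3LYP-D3(BJ)/def2-SVP in the gas phase on the para path, 12.6 kcal/mol, and that on the meta path, 13.2 kcal/mol, are about the same.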